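What can be read off the drawing alone? The reaction is `C[C:2]1=[N+:4]([O-:8])CCC1.COC(=O)C[C:6]#[CH:7]>>COC(=O)C[C:6]1=[CH:7][O:8][N:4]2CCC[C@@:2]21C`. C2 bears a methyl group and sits in a five-membered ring with N4, and N4 bears O8. At the alkyne, C7 bears a hydrogen, and C6 bears a methylene group that leads to the ester group. The step drawn here, read from left to right, is a 1,3-dipolar cycloaddition of a nitrone to an alkyne. C2-C6 forms and O8-C7 forms, closing a new five-membered ring, while C2-N4 drops to a single bond and C6-C7 drops to a double bond.

What might all this cost? The forecaster reasoned that the ester group stood one carbon from the alkyne and would give little electronic help. It reasoned that the methyl group and the ring at C2 would raise the barrier somewhat. It expected both alkyne carbons to pay a distortion penalty as they bent. The forecaster expected the exchange of pi bonds for sigma bonds to release much energy. The forecaster thought the quaternary centre and the fused rings would temper that gain. The forecaster expected a barrier near the middle of the range for such additions and a clearly downhill reaction energy.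

How high is the barrier, and counted from where? Unless something else is named, barriers are counted from the separated molecules and given in electronic energy, in the gas phase, at ωB97M-V/def2-TZVP//B3LYP-D3(BJ)/def2-SVP. The calculation finds a 14.1 kcal/mol barrier at ωB97M-V/def2-TZVP//B3LYP-D3(BJ)/def2-SVP in the gas phase, in electronic energy, above the separated molecules. As to the height of the climb, the blind forecast of 16.0 kcal/mol for the barrier in electronic energy above the separated molecules at ωB97M-V/def2-TZVP//B3LYP-D3(BJ)/def2-SVP in the gas phase proved 1.9 kcal/mol too high, which counts as a hit.

Is that the only figure to carry? Zero-point energy brings a 15.9 kcal/mol barrier at ωB97M-V/def2-TZVP//B3LYP-D3(BJ)/def2-SVP in the gas phase, in electronic energy with zero-point energy, above the separated molecules. Enthalpy gives a 15.1 kcal/mol barrier at ωB97M-V/def2-TZVP//B3LYP-D3(BJ)/def2-SVP in the gas phase, in enthalpy, above the separated molecules. Free energy gives a 29.6 kcal/mol barrier at ωB97M-V/def2-TZVP//B3LYP-D3(BJ)/def2-SVP in the gas phase, in free energy (harmonic, 1 atm), above the separated molecules. The treatment of the low modes then gives a 30.1 kcal/mol barrier at ωB97M-V/def2-TZVP//B3LYP-D3(BJ)/def2-SVP in the gas phase, in free energy (low modes after Grimme, 1 atm), above the separated molecules. The standard state of a free energy for dissolved species is the fixed reference concentration, a molar one, at which each species is counted. On that footing the harmonic treatment yields a 27.8 kcal/mol barrier at ωB97M-V/def2-TZVP//B3LYP-D3(BJ)/def2-SVP in the gas phase, in free energy (harmonic, 1 M), above the separated molecules. The low-mode treatment yields a 28.2 kcal/mol barrier at ωB97M-V/def2-TZVP//B3LYP-D3(BJ)/def2-SVP in the gas phase, in free energy (low modes after Grimme, 1 M), above the separated molecules.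

What do other levels say on the same geometries? The barrier in electronic energy above the separated molecules in the gas phase, always with the saddle point and the minima on both sides as optimised at B3LYP-D3(BJ)/def2-SVP, comes to 8.8 kcal/mol at B3LYP-D3(BJ)/def2-SVP, 19.0 kcal/mol at B3LYP/6-31G(d), 8.1 kcal/mol at PBE0-D3(BJ)/def2-SVP, 11.3 kcal/mol at ωB97X-D/def2-SVP and 14.1 kcal/mol at ωB97M-V/def2-TZVP. Set against B3LYP-D3(BJ)/def2-SVP, B3LYP/6-31G(d)//B3LYP-D3(BJ)/def2-SVP raises the barrier, counted from the separated molecules, by 10.2 kcal/mol; both barriers are in electronic energy in the gas phase. Set against B3LYP-D3(BJ)/def2-SVP, PBE0-D3(BJ)/def2-SVP//B3LYP-D3(BJ)/def2-SVP moves the barrier, counted from the separated molecules, by 0.7 kcal/mol: the two values count as about the same; both barriers are in electronic energy in the gas phase. Set against B3LYP-D3(BJ)/def2-SVP, ωB97X-D/def2-SVP//B3LYP-D3(BJ)/def2-SVP raises the barrier, counted from the separated molecules, by 2.5 kcal/mol; both barriers are in electronic energy in the gas phase.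

What of the medium? The barrier, counted from the separated molecules, rises by 3.1 kcal/mol on the way from the gas phase into a conductor-like polarizable continuum model of toluene, at B3LYP-D3(BJ)/def2-SVP, in electronic energy. The barrier, counted from the separated molecules, rises by 3.7 kcal/mol on the way from the gas phase into the SMD (solvation model based on density) continuum model of toluene, at B3LYP-D3(BJ)/def2-SVP, in electronic energy. The barrier, counted from the separated molecules, rises by 5.8 kcal/mol on the way from the gas phase into a conductor-like polarizable continuum model of acetonitrile, at B3LYP-D3(BJ)/def2-SVP, in electronic energy. The barrier, counted from the separated molecules, rises by 5.7 kcal/mol on the way from the gas phase into the SMD (solvation model based on density) continuum model of acetonitrile, at B3LYP-D3(BJ)/def2-SVP, in electronic energy.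

Where does the step lead? The path shows a reaction energy of -38.5 kcal/mol at ωB97M-V/def2-TZVP//B3LYP-D3(BJ)/def2-SVP in the gas phase, in electronic energy, between the minima at the two ends of the path. The geometries give a reaction energy of -35.3 kcal/mol at B3LYP-D3(BJ)/def2-SVP in the gas phase, in electronic energy, between the minima at the two ends of the path. The separated molecules show a reaction energy of -48.0 kcal/mol at ωB97M-V/def2-TZVP//B3LYP-D3(BJ)/def2-SVP in the gas phase, in electronic energy, between the separate, relaxed molecules of the two sides. The blind forecast of -38.0 kcal/mol for the reaction energy in electronic energy between the separate, relaxed molecules of the two sides at ωB97M-V/def2-TZVP//B3LYP-D3(BJ)/def2-SVP in the gas phase proved 10.0 kcal/mol too high.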